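Take the reaction as it is drawn, `C[NH:2][CH2:1]/[N:3]=[C:9](/N)O>>C[NH:2][C:9](N)(O)[N:3]=[CH2:1]`: N2 carries a methyl group and a hydrogen, C1 is a methylene carbon joined to N2 and N3, and C9 carries an amino group and a hydroxyl group beside its double bond to N3. The class of this step gathers steps that start from one molecule, drawn from a public data set and recomputed alike, in each of which, as here, a carbon-nitrogen bond forms, a carbon-nitrogen bond breaks, a carbon-nitrogen single bond becomes a double bond and a carbon-nitrogen double bond becomes a single bond. Membership goes by the changing bonds and by which of them share an atom, not by what else the molecule bears; the largest member has 10 non-hydrogen atoms.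

What is the reactant, then? It is one open chain, with the methyl group, N2, C1, N3 and C9 in a row, and the amino and hydroxyl groups branching off at its end. What do you see at the other reacting atoms? C1 bears two hydrogens besides its two nitrogens, and N3 bears no hydrogen at all.

Which bonds change? N2-C9 forms, and C1-N2 breaks. C9-N3 drops to a single bond, and C1-N3 rises to a double bond. What shape do the reacting atoms take at the saddle point? C1, N2, C9 and N3 form a ring of four atoms there.

And what is new in the product? C9 now bears N2, N3, the amino group and the hydroxyl group, all through single bonds, and C1 is a methylene end doubly bonded to N3.

The geometries come from B3LYP-D3(BJ)/def2-SVP; the barriers, electronic energies in the gas phase, count from the minimum at the reactant end of the path. From B3LYP/def2-SVP to B3LYP-D3(BJ)/def2-SVP this step's barrier goes from 71.0 kcal/mol to 70.1 kcal/mol: by -0.9 kcal/mol. The class's own record, 116 steps computed alike: a median move of -0.7 kcal/mol, eight of ten from -2.3 kcal/mol to 0.0 kcal/mol: this step lies inside that span. The class moves by -0.7 kcal/mol in the median, by less than its allowance; on a single step the median may help or not; for a next step computed alike expect the barrier at B3LYP-D3(BJ)/def2-SVP within 1.6 kcal/mol of its barrier at B3LYP/def2-SVP plus the class's median: in the class itself that held for eight of ten or more of the steps. This step's own barriers, 71.0 kcal/mol at B3LYP/def2-SVP and 70.1 kcal/mol at B3LYP-D3(BJ)/def2-SVP, differ by 0.9 kcal/mol; once the median is added the distance is 0.2 kcal/mol (the sum: 70.3 kcal/mol): within the allowance. The 116 steps counted include this step.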